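The ring of atoms in which the bonds change can be read off the reaction as drawn: `N#C[C:9]#[N+:3][O-:4].CS[C:5]1=[CH:8]C(=O)C=CC1=O>>CS[C@:5]12C(=O)C=CC(=O)[C@H:8]1[C:9](C#N)=[N:3][O:4]2`. On the left stands a nitrile oxide, in which C9 carries a cyano group and is joined by a triple bond to N3, with a positive formal charge on N3 and a negative one on O4. Beside it stands a six-membered ring with two carbonyl groups. The double bond C5-C8 of that ring has the methylsulfanyl group on C5 and a hydrogen on C8. On the right, C9-C8 and O4-C5 are the two new bonds, C5-C8 drops to a single bond, and C9-N3 is drawn double. C5 still carries the sulfur group and now also bears O4; C8 keeps its hydrogen and now bears C9. At the saddle point the reacting atoms C9, N3, O4, C5 and C8 form a ring of five atoms.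

As drawn, from left to right, this step is a 1,3-dipolar cycloaddition of a nitrile oxide to an alkene.

The saddle point and the minima on both sides were optimised at B3LYP-D3(BJ)/def2-SVP in gas phase. The two other levels in this discussion, B3LYP/def2-SVP and B3LYP-D3(BJ)/6-31G(d), are single points on those geometries. What does the dispersion term do to the barrier? What does the exchange of the basis set do to it? How high is the barrier at each level, and what energy lies between the two sides of the reaction?

Unless something else is named, an energy here is an electronic energy at B3LYP-D3(BJ)/def2-SVP in the gas phase and a barrier is counted from the separated molecules.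

Take the dispersion term on its own: at B3LYP-D3(BJ)/def2-SVP, in electronic energy, the D3(BJ) dispersion term lowers the barrier, counted from the separated molecules, by 9.1 kcal/mol. The basis set is the next thing to change. In electronic energy in the gas phase, the change from B3LYP-D3(BJ)/def2-SVP to B3LYP-D3(BJ)/6-31G(d)//B3LYP-D3(BJ)/def2-SVP lowers the barrier, counted from the separated molecules, by 1.4 kcal/mol.

The barriers themselves come in the same order of levels. The path from the two molecules to the saddle point carries a 5.4 kcal/mol barrier above the separated molecules, in electronic energy at B3LYP-D3(BJ)/def2-SVP in the gas phase. With the dispersion term left out, the calculation gives a 14.5 kcal/mol barrier above the separated molecules, in electronic energy at B3LYP/def2-SVP//B3LYP-D3(BJ)/def2-SVP in the gas phase. With the dispersion term kept and the basis set exchanged, the saddle point stands at a 4.0 kcal/mol barrier above the separated molecules, in electronic energy at B3LYP-D3(BJ)/6-31G(d)//B3LYP-D3(BJ)/def2-SVP in the gas phase.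

The two ends of the reaction remain, the relaxed product set against the two starting molecules. In the same order of levels, the step comes with a reaction energy of -31.3 kcal/mol between the separate, relaxed molecules of the two sides, in electronic energy at B3LYP-D3(BJ)/def2-SVP in the gas phase. With the dispersion term left out, the step carries a reaction energy of -23.3 kcal/mol between the separate, relaxed molecules of the two sides, in electronic energy at B3LYP/def2-SVP//B3LYP-D3(BJ)/def2-SVP in the gas phase. With the basis set exchanged, the step has a reaction energy of -34.7 kcal/mol between the separate, relaxed molecules of the two sides, in electronic energy at B3LYP-D3(BJ)/6-31G(d)//B3LYP-D3(BJ)/def2-SVP in the gas phase. Outside that comparison, ωB97M-V/def2-TZVP, which benchmarks usually find more accurate, gives this step a reaction energy of -42.6 kcal/mol on the same geometries. ωB97M-V/def2-TZVP also gives this step a barrier of 9.8 kcal/mol, though it may overshoot there.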